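Student: My barrier for this tetrazole comes from one kind of calculation; how far does it move under another, and what do I allow for on a next step of the same class?

Tutor: Let us begin with what sits on the reacting atoms, and for that we need the drawing: `C[n:3]1[n:1][n:6][c:2](-c2ccccc2C(F)(F)F)[n:4]1>>C[N-:3][N+:4]#[C:2]c1ccccc1C(F)(F)F.[N:1]#[N:6]`. The step drawn here, read from left to right, is a loss of dinitrogen from a 2,5-disubstituted tetrazole to a nitrile imine.

The reactant is a five-membered ring of four nitrogen atoms and one carbon atom, and it carries no formal charges as drawn. Walk round it in order: N3, N1, N6, C2, N4, and back to N3. N3 carries a methyl group. C2 carries a phenyl ring, and the ring carbon next to the one bonded to C2 bears a trifluoromethyl group, which places that group ortho to the tetrazole. N1, N6 and N4 carry no substituent.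

Now look at what has to change. Two bonds break, C2-N6 and N3-N1. These are the two bonds that tie the pair N1 and N6 to the rest of the ring, so that pair leaves as a separate molecule of dinitrogen, with N1-N6 drawn as a triple bond. The five-membered ring is gone. What remains is an open chain in which C2-N4 is drawn as a triple bond, N4 is still bonded to N3 and bears a formal positive charge, and N3 keeps its methyl group and bears a formal negative charge. C2 keeps its aryl group, and no bond inside the methyl group, the phenyl ring or the trifluoromethyl group changes.

Electronic energies in the gas phase, barriers from the reactant at its lowest located minimum; both levels on geometries from B3LYP-D3(BJ)/def2-SVP. 49.0 kcal/mol at M06-2X/def2-TZVP, 50.3 kcal/mol at ωB97M-V/def2-TZVP: this step's barrier moves by +1.3 kcal/mol between the two. Eight of ten of the 171 steps of its class computed alike show a move between +0.7 kcal/mol and +1.8 kcal/mol, with a median of +1.3 kcal/mol: this step lies inside that span. The barrier at M06-2X/def2-TZVP with the class's median added came within 0.6 kcal/mol of the barrier at ωB97M-V/def2-TZVP in eight of ten or more of these steps: allow for as much on a next step of the class. For this step the sum is 50.3 kcal/mol and the barrier at ωB97M-V/def2-TZVP 50.3 kcal/mol: 0.0 kcal/mol apart, within the allowance; without the median added the miss is 1.3 kcal/mol; this step is one of the 171 steps counted.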